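`C[c:4]1[n:6][cH:5][cH:7][n:8][n:10]1.CS(=O)(=O)[C:9](C)=[CH2:1]>>CS(=O)(=O)[C@@:9]1(C)[C@H:7]2[CH:5]=[N:6][C@:4](C)([N:10]=[N:8]2)[CH2:1]1`

`C[c:4]1[n:6][cH:5][cH:7][n:8][n:10]1.C[C:9](C)=[CH2:1]>>C[C@:4]12[N:6]=[CH:5][C@H:7]([N:8]=[N:10]1)[C:9](C)(C)[CH2:1]2`

One class holds both reactions shown: taken from left to right as drawn, either one is a Diels-Alder reaction of an azine with an alkene or allene.

The ring partner is the same in the methylsulfonyl member and the methyl member: a six-membered ring of C4, N6, C5, C7, N8 and N10, with a methyl group on C4. On the left-hand side of each reaction, this ring stands beside a separate alkene whose double bond joins the methylene end C1 to C9. The right-hand side is one bridged bicyclic molecule, with C4 and C7 as bridgeheads and three two-atom bridges between them: C1-C9, N6-C5 and N10-N8. It has two new bonds, C4-C1 and C7-C9, and no bond between any two atoms is gone. C1-C9 drops to a single bond. N6-C5 and N10-N8 are the double bonds of the product, while C4-N6, C4-N10, N8-C7 and C5-C7 are single bonds there. The one group that is changed stands on C9: the methylsulfonyl member carries a methylsulfonyl group there, joined through its sulfur, and the methyl member carries a methyl group. On the left-hand side, that group sits on an alkene carbon whose bonds change. On the right-hand side, it sits on the same atom, now singly bonded to C1 and C7.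

For both members the reaction energy is taken between the separate, relaxed molecules of the two sides, right-hand side less left-hand side; the four reaction energies are electronic energies, computed at B3LYP-D3(BJ)/def2-SVP; lower means further towards the negative; at 1.0 kcal/mol or less apart, two reaction energies are too close to call; structures are not part of the comparison: reactants and products are the gas-phase ones in both media.

In the gas phase the reaction energy of the methylsulfonyl member is -16.1 kcal/mol and that of the methyl member -12.5 kcal/mol; the difference comes to 3.6 kcal/mol, and the lower value belongs to the methylsulfonyl member.

For the reaction energy in a conductor-like polarizable continuum model of toluene the calculation returns -15.2 kcal/mol for the methylsulfonyl member and -11.9 kcal/mol for the methyl member; the methylsulfonyl member's reaction energy is the lower of the two, by 3.3 kcal/mol.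

The methyl member's reaction energy less the methylsulfonyl member's equals the energy of an exchange on paper, in which the methyl member's reaction runs forwards and the methylsulfonyl member's backwards.

From the gas phase to the conductor-like model of toluene, +0.9 kcal/mol is the shift of the methylsulfonyl member's reaction energy and +0.6 kcal/mol that of the methyl member's; the difference between the two changes by 0.3 kcal/mol, from +3.6 kcal/mol to +3.3 kcal/mol.

From 277 reactions of this class 319 pairs were formed and counted: a pair's difference changes by a median of 0.4 kcal/mol, against 0.9 kcal/mol for a reaction energy alone, both as sizes; in eight pairs out of ten the change is 0.7 kcal/mol or less; a lower member can be named in the gas phase in 233 pairs: in the conductor-like model of toluene the same member is lower in 217, the other in none, and the call is too close in 16; this pair is one of the pairs counted for the class.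

For one more pair from the class, the difference in the gas phase serves as the estimate in the conductor-like model of toluene, to within 0.7 kcal/mol eight times out of ten; of the 233 ranked pairs the ranking survives in 217; one reaction energy alone shifts by 0.9 kcal/mol in the median, at least double the 0.4 kcal/mol of a difference; what is measured is the change of medium, not the error of the continuum model.

The rule, applied to this pair, misses by 0.3 kcal/mol, within the 0.7 kcal/mol allowed; the ranking is the same both times: the methylsulfonyl member lies lower in the gas phase and in the conductor-like model of toluene.

How often such an estimate holds was counted on some computed cases of the class; for further cases it may hold less often.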